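`CC1(C)[O:4][CH2:9]1`

Bonds before anything else. C9-H9a breaks. C9-H9b breaks. H9a-H9b forms. That is the whole list of bonds made and broken, and I fix it before moving on.

Now the structures. I start from `CC1(C)[O:4][CH2:9]1`. It is a three-membered ring of one oxygen and two carbons. One ring carbon carries two methyl groups. The other ring carbon is C9, and it carries H9a and H9b. O4 is bonded to C9. Both hydrogens leave from the same carbon, and they leave as a pair: `[H][H]`. What stays is `CC1(C)[O+:4]=[C-:9]1`. The small ring is still drawn closed there. C9 now has no hydrogen and a formal negative charge. O4 has a formal positive charge. C9-O4 rises to a double bond in the drawing.

Next, the saddle point. Three of the four named atoms form a ring there, namely C9, H9a and H9b. O4 stands outside that ring, and C9-O4 is the changing bond that lies outside it.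

Now I need energies, and I settle the convention before I take any: the level is B3LYP-D3(BJ)/def2-SVP in the gas phase and the energies are given in electronic energy, unless something else is named; a barrier is counted from the minimum at the reactant end of the path. The saddle point and the minima on both sides were optimised there. Every other level is a single point on those geometries.

My questions are these. How high is the barrier for pulling two hydrogens off one carbon? What does each of the other levels give for it? What does the step cost from end to end? By how much does each of the other levels differ from the geometry's own?

Barriers come before the rest. For this step, the barrier in electronic energy above the minimum at the reactant end of the path in the gas phase, always with the saddle point and the minima on both sides as optimised at B3LYP-D3(BJ)/def2-SVP, comes to 91.4 kcal/mol at B3LYP-D3(BJ)/def2-SVP, 92.1 kcal/mol at B3LYP/def2-SVP, 98.1 kcal/mol at M06-2X/def2-TZVP and 95.0 kcal/mol at ωB97M-V/def2-TZVP.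

Reaction energies next, in the same order of levels. At the geometry's own level the calculation finds a reaction energy of 71.2 kcal/mol in electronic energy between the minima at the two ends of the path at B3LYP-D3(BJ)/def2-SVP in the gas phase. With the dispersion term left off I get a reaction energy of 70.7 kcal/mol in electronic energy between the minima at the two ends of the path at B3LYP/def2-SVP//B3LYP-D3(BJ)/def2-SVP in the gas phase. The next level yields a reaction energy of 71.4 kcal/mol in electronic energy between the minima at the two ends of the path at M06-2X/def2-TZVP//B3LYP-D3(BJ)/def2-SVP in the gas phase. The remaining one returns a reaction energy of 69.1 kcal/mol in electronic energy between the minima at the two ends of the path at ωB97M-V/def2-TZVP//B3LYP-D3(BJ)/def2-SVP in the gas phase.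

Now the shifts of the barrier, one level at a time. Set against B3LYP-D3(BJ)/def2-SVP, B3LYP/def2-SVP//B3LYP-D3(BJ)/def2-SVP moves the barrier, counted from the minimum at the reactant end of the path, by 0.7 kcal/mol, which counts as about the same, both in electronic energy in the gas phase. Set against B3LYP-D3(BJ)/def2-SVP, M06-2X/def2-TZVP//B3LYP-D3(BJ)/def2-SVP raises the barrier, counted from the minimum at the reactant end of the path, by 6.7 kcal/mol, both in electronic energy in the gas phase. Set against B3LYP-D3(BJ)/def2-SVP, ωB97M-V/def2-TZVP//B3LYP-D3(BJ)/def2-SVP raises the barrier, counted from the minimum at the reactant end of the path, by 3.5 kcal/mol, both in electronic energy in the gas phase.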